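I start at the reactant end, with every bond still as drawn. The molecule is `O=CO[CH2:1][N:4]=[CH2:2]`. I read it atom by atom. C1 is a saturated carbon. It carries H1. On one side it is joined to the oxygen of a formate ester group. On the other side it is joined to N4. N4 is doubly bonded to the methylene carbon C2. That is the whole skeleton.

Now the product end, `[O-]/C=[O+]/[CH-:1][NH+:4]=[CH2:2]`. The former H1 sits on N4 there. C1 has given it up and is drawn with a negative charge. N4 is drawn with a positive charge and keeps its double bond to C2 in the drawing. The ester oxygen next to C1 is drawn positive, the outer oxygen negative. The heavy-atom chain is the same at both ends.

I list the changes. N4-H1 forms. C1-H1 breaks. Two bonds as drawn, one hydrogen moving between two atoms that are already bonded to each other. So the reacting atoms C1, H1 and N4 make a ring of three atoms at the transition state. I commit to that picture and move on.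

My questions. How high is the climb? Where on the path does the transition state lie? How does the hydrogen stand between C1 and N4 on either side of the top?

I need conventions for what comes next. On energies, barriers are counted from the minimum at the reactant end of the path; unless something else is named they are given in electronic energy, in the gas phase, at B3LYP-D3(BJ)/def2-SVP. On bonding, the bond orders are of Wiberg's kind, in the IAO basis.

I step onto the path near its start and look at H1 and its two partners. The calculation gives that at 6% of the stretch of the path in which the bonds change the electronic energy at B3LYP-D3(BJ)/def2-SVP in the gas phase is 28.1 kcal/mol above the minimum at the reactant end of the path, with N4-H1 at 1.60 Å (bond order 0.04), C1-H1 at 1.16 Å (0.84).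

Next I want the place of the top itself. By the calculation, the transition state comes at 59% of the stretch of the path in which the bonds change. I also want a verdict on that place in terms of the bonds. Here, judged by how far the bond changes have come, the transition state is central.

Then the two bonds to H1 at that point. According to the calculation, C1-H1 and N4-H1 are about equally far along at the transition state. I keep each bond's own midpoint beside that. For the bond to carbon, C1-H1 is half changed at 50% of the stretch of the path in which the bonds change. For the bond to nitrogen, N4-H1 is half changed at 54% of that stretch.

Is there any pause on the way, or one continuous event? As the calculation has it, along the path the bonds change in one stage.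

Now the height. The calculation gives a barrier of 66.4 kcal/mol in electronic energy above the minimum at the reactant end of the path at B3LYP-D3(BJ)/def2-SVP in the gas phase. On the same geometries the second method gives a barrier of 71.0 kcal/mol in electronic energy above the minimum at the reactant end of the path at ωB97M-V/def2-TZVP//B3LYP-D3(BJ)/def2-SVP in the gas phase.

One look remains, on the product side of the top. I watch H1 again, with its distance to N4 and its distance to C1. The calculation finds that at 72% of the stretch of the path in which the bonds change the electronic energy at B3LYP-D3(BJ)/def2-SVP in the gas phase is 63.8 kcal/mol above the minimum at the reactant end of the path, with N4-H1 at 1.13 Å (bond order 0.65), C1-H1 at 1.52 Å (0.21).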